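The reactant `Nc1cnco1` is a five-membered ring that holds one oxygen and one nitrogen, with an amino group on the ring carbon next to the oxygen. With labels it reads `Nc1o[cH:5][n:6][cH:4]1`. C4 is the ring carbon between the amino-bearing carbon and N6, and it carries H4. N6 has two ring neighbours, C4 and C5, and bears no hydrogen in the reactant. C5 stands between N6 and the ring oxygen and keeps its own hydrogen throughout. The product `Nc1[o+][cH:5][nH:6][c-:4]1` has the same ring and the same amino group, but the former H4 now stands on N6. The drawing of the product gives C4 a formal negative charge and the ring oxygen a formal positive charge, so the molecule as a whole stays neutral. Two bonds are rewritten between the drawings: C4-H4 breaks and N6-H4 forms. C4 and N6 are direct neighbours, so the hydrogen moves from one atom to the adjacent one. The reacting atoms C4, N6 and H4 form a ring of three atoms at the transition state. Where along the path does that saddle point lie? According to the optimised path, the transition state is central.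

How high is the climb for such a shift between neighbouring atoms? For the energies, what follows is electronic energy at ωB97M-V/def2-TZVP on geometries from B3LYP-D3(BJ)/def2-SVP in the gas phase wherever nothing else is named, with each barrier counted from the minimum at the reactant end of the path. The calculation finds a barrier of 89.9 kcal/mol in electronic energy above the minimum at the reactant end of the path at ωB97M-V/def2-TZVP//B3LYP-D3(BJ)/def2-SVP in the gas phase. Where does the charge-separated product lie relative to the reactant? The two minima are separated by a reaction energy of 47.9 kcal/mol in electronic energy between the minima at the two ends of the path at ωB97M-V/def2-TZVP//B3LYP-D3(BJ)/def2-SVP in the gas phase.

What could have been said of this barrier from related reactions alone, with nothing yet known of the case itself? That question needs a class and a count. The members of the class share this much: N6-H4 forms, C4-H4 breaks, and N6-C5 changes its bond order, from one reactant molecule, in the data set of Grambow, Pattanaik and Green, computed anew at B3LYP-D3(BJ)/def2-SVP. Nothing else is shared by rule. The numbers of the class are counted over 52 of the reactions of this class from the data set of Grambow, Pattanaik and Green that we have computed anew, drawn by lot, each with a path of our own that joins its two ends. The anchor taken from this count is a median barrier of the class of 75.6 kcal/mol in electronic energy above the minimum at the reactant end of the path. It is a median of the count; the barrier of this reaction is a separate quantity. Carried over to the present hydrogen shift, the class card's estimate of 75.3 kcal/mol for the barrier in electronic energy above the minimum at the reactant end of the path at ωB97M-V/def2-TZVP//B3LYP-D3(BJ)/def2-SVP in the gas phase, made without this reaction, came out 14.6 kcal/mol too low. How reliable is the card's way of estimating over its own count? The test by omission yields a mean absolute error of 8.9 kcal/mol for the card's own estimate of the barrier in electronic energy (the median of the other members), each member left out in turn.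

The same approach can be applied to the geometry of the saddle point. For the forming bond the count gives a median N6-H4 length of 1.18 Å at the transition states of the class, bracketed by a 10th-percentile N6-H4 length of 1.12 Å and a 90th-percentile N6-H4 length of 1.25 Å. For the breaking bond it gives a median C4-H4 length of 1.39 Å and a 90th-percentile C4-H4 length of 1.57 Å. For the new bond to nitrogen, the class card's estimate of 1.18 Å for N6-H4 at the transition state, made without this reaction, came out 0.02 Å too long. For the bond to carbon, the class card's estimate of 1.39 Å for C4-H4 at the transition state, made without this reaction, came out exactly right. The optimised saddle point of this reaction itself has N6-H4 at 1.16 Å and C4-H4 at 1.39 Å at the transition state.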